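The forecaster could see the structures and the bonds that change, and it could see no number from the calculation. The step as drawn is `C[c:5]1[n:2][n:4][n:3](-c2ccc(-c3ccccc3)cc2)[n:1]1>>C[C:5]#[N+:1][N-:3]c1ccc(-c2ccccc2)cc1.[N:2]#[N:4]`. The step drawn here, read from left to right, is a loss of dinitrogen from a 2,5-disubstituted tetrazole to a nitrile imine. The five-membered ring of `C[c:5]1[n:2][n:4][n:3](-c2ccc(-c3ccccc3)cc2)[n:1]1` holds C5 and four nitrogen atoms, in the sequence C5, N2, N4, N3, N1. C5 bears the methyl group and N3 bears the biphenyl group. C5-N2 and N3-N4 break, and this frees N2 and N4 as `N#N`. The atoms C5, N1 and N3 stay linked in `C[C:5]#[N+:1][N-:3]c1ccc(-c2ccccc2)cc1`, where C5-N1 is drawn as a triple bond, N1 has a formal positive charge and N3 a formal negative charge.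

The forecaster reasoned that the stable ring should resist opening and that the product dipole should be reactive. It argued that the triple bond of dinitrogen would have to pay for both costs. The forecaster thought that the biphenyl group should spread the negative charge growing on N3 and should ease the climb somewhat. From these points the forecaster inferred a figure for the barrier.

Bond lengths at the saddle point were the next thing to estimate. The forecaster judged that C5-N2 would have to stretch the more to release dinitrogen, while C5-N1 should shorten toward a triple bond. It expected N3-N4 to be the shorter of the two, with its cleavage assisted by the aryl group on N3. The forecaster concluded that the step would cost energy overall and that the transition state would be late, closer to the products than to the reactant.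

The energies come now. Barriers are counted from the minimum at the reactant end of the path; unless something else is named they are given in electronic energy, in the gas phase, at ωB97M-V/def2-TZVP//B3LYP-D3(BJ)/def2-SVP. The balance of the whole step is a reaction energy in electronic energy between the minima at the two ends of the path at ωB97M-V/def2-TZVP//B3LYP-D3(BJ)/def2-SVP in the gas phase that comes to 20.5 kcal/mol. For the climb to the saddle point, the calculation gives a barrier of 46.9 kcal/mol in electronic energy above the minimum at the reactant end of the path at ωB97M-V/def2-TZVP//B3LYP-D3(BJ)/def2-SVP in the gas phase. The blind forecast of 40.0 kcal/mol for the barrier in electronic energy above the minimum at the reactant end of the path at ωB97M-V/def2-TZVP//B3LYP-D3(BJ)/def2-SVP in the gas phase was 6.9 kcal/mol too low.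

Geometry is the next question, taken one breaking bond at a time. The optimised ring has C5-N2 at 1.36 Å at the reactant end of the path, and the saddle point has C5-N2 at 1.78 Å at the transition state. The forecast of 2.10 Å for C5-N2 was 0.32 Å too long. The other breaking bond appears as N3-N4 at 1.33 Å at the reactant end of the path, then as N3-N4 at 2.19 Å at the transition state. The forecast of 1.90 Å for N3-N4 was 0.29 Å too short.

What remains is the electronic state of the ring as it comes apart. By bond order is meant the Wiberg bond order in the IAO basis, by charge the IAO charge, at B3LYP-D3(BJ)/def2-SVP. The saddle point carries a C5-N2 bond order of 0.54 at the transition state and an N3-N4 bond order of 0.31. Elsewhere in the ring, the same structure has a C5-N1 bond order of 1.90 and an N4-N2 bond order of 2.51. The two nitrogen atoms that leave carry -0.21 e on N2 at the reactant end of the path and -0.10 e on N4. The saddle point gives them -0.05 e on N2 at the transition state and -0.04 e on N4.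

The course of the path can then be traced. The path has a single stage, with a synchronicity of 0.88 at the transition state. As for the sequence, along the path N3-N4 changes before C5-N2. C5-N2 has covered 60% of the way to its product bond order at the transition state, and N3-N4 has covered 76% of the way to its product bond order. The two breaking bonds have made 68% of their change in bond order on average. The blind forecast that the transition state would be late holds: the saddle point is late.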